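Bonds to make in `CO[CH:5]=[C:9]=O.CC(Cl)=[C:2]=[O:1]>>CO[C@H:5]1[C:9](=O)[O:1]/[C:2]1=C(\C)Cl`: C5-C2 and C9-O1. On the breaking side, C5-C9 drops to a single bond and C2-O1 drops to a single bond; each pair stays joined. As drawn, from left to right, this step is a [2+2] cycloaddition of two ketenes to a 4-alkylidene beta-lactone (the diketene type).

Left side, one molecule at a time. `CO[CH:5]=[C:9]=O` is methoxyketene: its end carbon C5 holds a hydrogen and the methoxy group, and its central carbon C9 is double-bonded to C5 and to an oxygen. The other ketene, `CC(Cl)=[C:2]=[O:1]`, is chloro(methyl)ketene: its end carbon holds a chlorine and a methyl group, and its central carbon C2 is double-bonded to that end carbon and to O1.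

Right side, a single molecule: `CO[C@H:5]1[C:9](=O)[O:1]/[C:2]1=C(\C)Cl` has a four-membered ring. The ring runs C5, C9, O1, C2 and back to C5. C5 holds the methoxy group and the hydrogen, and it is drawn as a stereocentre. C9 is the ring's carbonyl carbon. C2 carries the exocyclic double bond to the carbon with the chlorine and the methyl group, and that double bond is drawn with a defined geometry.

Each reaction energy is taken between the separate, relaxed molecules of the two sides; all energies are electronic energies in the gas phase; the geometries come from B3LYP-D3(BJ)/def2-SVP and stay the same at both levels. This step's reaction energy is -44.4 kcal/mol at M06-2X/def2-TZVP and -45.7 kcal/mol at ωB97M-V/def2-TZVP: the reaction energy shifts by -1.3 kcal/mol. In this class, with 134 steps counted, shifts run from -2.5 kcal/mol to -1.3 kcal/mol in eight cases of ten, with a median of -1.9 kcal/mol; this step, one of those counted, lies at the upper end of that span. With a further step of this class in hand, the class's rule gives that step's reaction energy at ωB97M-V/def2-TZVP as the one at M06-2X/def2-TZVP less 1.9 kcal/mol, give or take 0.6 kcal/mol (how far that span reaches from its median); it is the shift's spread that the margin measures: how near either level comes to the true value is another matter. Applied to this step, the rule turns -44.4 kcal/mol into -46.3 kcal/mol (less 1.9 kcal/mol); at ωB97M-V/def2-TZVP the calculation gives -45.7 kcal/mol; the difference, 0.6 kcal/mol, is inside the margin.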